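In `Brc1ccc(C[C:1]#[CH:9])cc1.C[B:4](Cl)[Cl:7]>>C[B:4](Cl)/[C:1](Cc1ccc(Br)cc1)=[CH:9]\[Cl:7]`, the bonds C1-B4 and C9-Cl7 have to form and the bond B4-Cl7 has to break. As drawn, from left to right, this step is a haloboration of an alkyne, boron and the halogen adding to one side over four centres. Boron starts with three substituents, a methyl group and two chlorine atoms, and it keeps the methyl group and one chlorine atom in the product. The alkyne is terminal: C9 carries the hydrogen, and C1 carries the methylene group that links it to the para-bromophenyl ring. The chlorine atom Cl7 moves from B4 to C9, and boron ends up on C1. C1-C9, a triple bond in the alkyne, is a double bond in the product. Two molecules become one.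

Three questions are open. How high is the saddle point above the starting molecules? What happens to that number when the starting point of the count, the level of theory or the medium is changed? Where does the step lead?

For all that comes, the level is ωB97M-V/def2-TZVP//B3LYP-D3(BJ)/def2-SVP in the gas phase and the energies are given in electronic energy, unless something else is named; a barrier is counted from the separated molecules. On that footing the calculation finds a barrier of 18.2 kcal/mol in electronic energy above the separated molecules at ωB97M-V/def2-TZVP//B3LYP-D3(BJ)/def2-SVP in the gas phase. Two molecules can also meet before they react. The same saddle point then carries a barrier of 24.8 kcal/mol in electronic energy above the complex of the two partners at ωB97M-V/def2-TZVP//B3LYP-D3(BJ)/def2-SVP in the gas phase. How far apart do the two zeros lie on the surface where the structures were optimised? Counted from the complex of the two partners the barrier in electronic energy at B3LYP-D3(BJ)/def2-SVP in the gas phase is 8.8 kcal/mol higher than counted from the separated molecules. Keep basis-set superposition in mind: with a double-zeta basis, partners that sit close use each other's basis functions, so the complex and the saddle point both come out a few kcal/mol too low relative to the separated molecules.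

The next variable is the method, with every structure left as it is. The barrier in electronic energy above the separated molecules in the gas phase, always with the saddle point and the minima on both sides as optimised at B3LYP-D3(BJ)/def2-SVP, comes to 14.1 kcal/mol at B3LYP-D3(BJ)/def2-SVP, 18.3 kcal/mol at B3LYP-D3(BJ)/def2-TZVP, 20.3 kcal/mol at M06-2X/def2-TZVP and 18.2 kcal/mol at ωB97M-V/def2-TZVP. Two of these values can also be read as shifts from the starting level. In electronic energy in the gas phase, the change from B3LYP-D3(BJ)/def2-SVP to B3LYP-D3(BJ)/def2-TZVP//B3LYP-D3(BJ)/def2-SVP raises the barrier, counted from the separated molecules, by 4.2 kcal/mol. In the same way, in electronic energy in the gas phase, the change from B3LYP-D3(BJ)/def2-SVP to M06-2X/def2-TZVP//B3LYP-D3(BJ)/def2-SVP raises the barrier, counted from the separated molecules, by 6.2 kcal/mol.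

The medium comes last, through two continuum models for each of two solvents. For the first solvent, going from the gas phase to a conductor-like polarizable continuum model of acetonitrile at B3LYP-D3(BJ)/def2-SVP, in electronic energy, lowers the barrier, counted from the separated molecules, by 1.8 kcal/mol, and going from the gas phase to the SMD (solvation model based on density) continuum model of acetonitrile at B3LYP-D3(BJ)/def2-SVP, in electronic energy, lowers the barrier, counted from the separated molecules, by 1.3 kcal/mol. For the second solvent, going from the gas phase to a conductor-like polarizable continuum model of toluene at B3LYP-D3(BJ)/def2-SVP, in electronic energy, moves the barrier, counted from the separated molecules, by 0.9 kcal/mol, which counts as about the same, and going from the gas phase to the SMD (solvation model based on density) continuum model of toluene at B3LYP-D3(BJ)/def2-SVP, in electronic energy, moves the barrier, counted from the separated molecules, by 0.0 kcal/mol, which counts as about the same.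

Where does the step lead once the new bonds stand? The step has a reaction energy of -8.9 kcal/mol in electronic energy between the minima at the two ends of the path at ωB97M-V/def2-TZVP//B3LYP-D3(BJ)/def2-SVP in the gas phase. The path shows a reaction energy of -10.6 kcal/mol in electronic energy between the minima at the two ends of the path at B3LYP-D3(BJ)/def2-SVP in the gas phase.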